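Note to self, for rereading. Bonds to account for in `CC(C)[S:5][O:7][CH2:9][C:3]#[C:1]C1OCCO1>>CC(C)[S@:5](=[O:7])[C:1](C1OCCO1)=[C:3]=[CH2:9]`: C1-S5 has to form and C9-O7 has to break.

The step drawn here, read from left to right, is a [2,3]-sigmatropic rearrangement of a propargylic sulfenate to an allenyl sulfoxide.

Walk the chain as drawn. S5 carries the isopropyl group and is joined to O7 by a single bond. O7 is bonded to the methylene carbon C9, C9 is bonded to C3, and C3 is triple-bonded to C1. C1 carries a ring of five atoms with two oxygens in it, and that ring is drawn alike on both sides. On the right, S5 is bonded to the isopropyl group, to O7 and to C1, and C1, C3 and C9 are linked by two double bonds in a row. As drawn, C3-C9 rises to a double bond, O7-S5 rises to a double bond, and C1-C3 drops from triple to double. S5, O7, C9, C3 and C1 are the reacting atoms, and at the saddle point they form a ring of five atoms.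

The saddle point and the minima on both sides were optimised at B3LYP-D3(BJ)/def2-SVP in gas phase. Every other level here is a single point on those structures. Open questions for these notes: how high is the barrier at the geometry's own level? How far apart are the numbers at the other levels? What is the energy between the two ends of the step at each level?

What follows is electronic energy at B3LYP-D3(BJ)/def2-SVP in the gas phase, with each barrier counted from the reactant at its lowest located minimum, wherever nothing else is named.

Shifts go down here ahead of the barriers. Start with the two single points whose level name opens the way the geometry's own does. From B3LYP-D3(BJ)/def2-SVP to B3LYP-D3(BJ)/6-31G(d)//B3LYP-D3(BJ)/def2-SVP the barrier, counted from the reactant at its lowest located minimum, falls by 1.2 kcal/mol; both barriers are in electronic energy in the gas phase. The second of these goes like this: from B3LYP-D3(BJ)/def2-SVP to B3LYP-D3(BJ)/def2-TZVP//B3LYP-D3(BJ)/def2-SVP the barrier, counted from the reactant at its lowest located minimum, falls by 4.7 kcal/mol; both barriers are in electronic energy in the gas phase. Now a different name in front. From B3LYP-D3(BJ)/def2-SVP to M06-2X/6-311+G(d,p)//B3LYP-D3(BJ)/def2-SVP the barrier, counted from the reactant at its lowest located minimum, rises by 5.2 kcal/mol; both barriers are in electronic energy in the gas phase. Keeping that name, from B3LYP-D3(BJ)/def2-SVP to M06-2X/6-31G(d)//B3LYP-D3(BJ)/def2-SVP the barrier, counted from the reactant at its lowest located minimum, rises by 6.1 kcal/mol; both barriers are in electronic energy in the gas phase. Finally, from B3LYP-D3(BJ)/def2-SVP to ωB97X-D/6-311+G(d,p)//B3LYP-D3(BJ)/def2-SVP the barrier, counted from the reactant at its lowest located minimum, rises by 3.8 kcal/mol; both barriers are in electronic energy in the gas phase.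

Now the barriers themselves, in that order, with the geometry's own level at the head. Keeping the structures of the saddle point and of the minima on both sides as B3LYP-D3(BJ)/def2-SVP gave them, the barrier in electronic energy above the reactant at its lowest located minimum in the gas phase is 20.7 kcal/mol at B3LYP-D3(BJ)/def2-SVP, 19.5 kcal/mol at B3LYP-D3(BJ)/6-31G(d), 16.0 kcal/mol at B3LYP-D3(BJ)/def2-TZVP, 25.9 kcal/mol at M06-2X/6-311+G(d,p), 26.8 kcal/mol at M06-2X/6-31G(d) and 24.5 kcal/mol at ωB97X-D/6-311+G(d,p).

Next, the energy between the two ends of the step, in the same order of levels. First come a reaction energy that comes to 2.3 kcal/mol in electronic energy between the reactant and the product, each at its lowest located minimum at B3LYP-D3(BJ)/def2-SVP in the gas phase and a reaction energy that comes to 0.3 kcal/mol in electronic energy between the reactant and the product, each at its lowest located minimum at B3LYP-D3(BJ)/6-31G(d)//B3LYP-D3(BJ)/def2-SVP in the gas phase. Next in line stand a reaction energy that comes to -8.5 kcal/mol in electronic energy between the reactant and the product, each at its lowest located minimum at B3LYP-D3(BJ)/def2-TZVP//B3LYP-D3(BJ)/def2-SVP in the gas phase and a reaction energy that comes to 5.2 kcal/mol in electronic energy between the reactant and the product, each at its lowest located minimum at M06-2X/6-311+G(d,p)//B3LYP-D3(BJ)/def2-SVP in the gas phase. The remaining two are a reaction energy that comes to 6.2 kcal/mol in electronic energy between the reactant and the product, each at its lowest located minimum at M06-2X/6-31G(d)//B3LYP-D3(BJ)/def2-SVP in the gas phase and a reaction energy that comes to 1.8 kcal/mol in electronic energy between the reactant and the product, each at its lowest located minimum at ωB97X-D/6-311+G(d,p)//B3LYP-D3(BJ)/def2-SVP in the gas phase. Outside that comparison, ωB97M-V/def2-TZVP, which benchmarks usually find more accurate, gives this step a barrier of 21.3 kcal/mol and a reaction energy of -5.2 kcal/mol on the same geometries. In electronic energy the step is therefore downhill, not uphill.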